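How high is the barrier of this step, and what does that one number stand for?

Start with the drawing: `CC(=O)[CH:5]=[N+:9]=[N-:3].c1coc([C:8]#[CH:6])c1>>CC(=O)[C@H:5]1[N:9]=[N:3][CH:6]=[C:8]1c1ccco1`. C5 carries an acetyl group and one hydrogen, and it is bonded to N9, which is bonded to the end nitrogen N3. On the other partner, C8 carries a furan ring and C6 carries only a hydrogen. C5-C8 forms and N3-C6 forms in the same step, C5-N9 drops to a single bond, and C6-C8 drops from a triple to a double bond. The atoms C5, N9, N3, C6 and C8 make up the ring of five atoms in the product.

The step drawn here, read from left to right, is a 1,3-dipolar cycloaddition of a diazo compound to an alkyne.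

What would one expect from these structures alone? The forecaster reasoned that the acetyl group would pull electron density out of the dipole. It reasoned that C5 would then be a poorer nucleophile. The forecaster expected this electronic mismatch to make the step slower than for a plain alkyl diazo compound. On the energy of the whole step, the forecaster reasoned that two strong sigma bonds would replace two weaker pi bonds. That exchange should make the step strongly exothermic. The forecaster thought the new ring would gain some conjugation as well. That gain should stay smaller than for a pyrazole with no saturated carbon in its ring.

Now to the numbers, and a height needs its setting. The setting, unless another is named: electronic energy, ωB97M-V/def2-TZVP//B3LYP-D3(BJ)/def2-SVP, the gas phase, with a barrier measured from the separated molecules.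

One saddle point can be read at four levels. On the geometries optimised at B3LYP-D3(BJ)/def2-SVP, the saddle point's and those of the minima on both sides, the barrier in electronic energy above the separated molecules in the gas phase comes to 13.6 kcal/mol at B3LYP-D3(BJ)/def2-SVP, 17.2 kcal/mol at B3LYP-D3(BJ)/def2-TZVP, 17.1 kcal/mol at M06-2X/6-311+G(d,p) and 17.6 kcal/mol at ωB97M-V/def2-TZVP. The last of these figures belongs to the setting just named.

The blind forecast of 18.0 kcal/mol for the barrier in electronic energy above the separated molecules at ωB97M-V/def2-TZVP//B3LYP-D3(BJ)/def2-SVP in the gas phase proved 0.4 kcal/mol too high, which counts as a hit.

Set against the level of the geometry itself, from B3LYP-D3(BJ)/def2-SVP to B3LYP-D3(BJ)/def2-TZVP//B3LYP-D3(BJ)/def2-SVP the barrier, counted from the separated molecules, rises by 3.6 kcal/mol; both barriers are in electronic energy in the gas phase. A second shift sits beside it: from B3LYP-D3(BJ)/def2-SVP to M06-2X/6-311+G(d,p)//B3LYP-D3(BJ)/def2-SVP the barrier, counted from the separated molecules, rises by 3.5 kcal/mol; both barriers are in electronic energy in the gas phase.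

The medium comes last. Going from the gas phase to a conductor-like polarizable continuum model of acetonitrile at B3LYP-D3(BJ)/def2-SVP, in electronic energy, raises the barrier, counted from the separated molecules, by 3.0 kcal/mol; going from the gas phase to the SMD (solvation model based on density) continuum model of acetonitrile at B3LYP-D3(BJ)/def2-SVP, in electronic energy, raises the barrier, counted from the separated molecules, by 2.4 kcal/mol. The same comparison can be made with a second solvent. Going from the gas phase to a conductor-like polarizable continuum model of toluene at B3LYP-D3(BJ)/def2-SVP, in electronic energy, raises the barrier, counted from the separated molecules, by 1.6 kcal/mol; going from the gas phase to the SMD (solvation model based on density) continuum model of toluene at B3LYP-D3(BJ)/def2-SVP, in electronic energy, raises the barrier, counted from the separated molecules, by 1.5 kcal/mol.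

The step ends in the ring on the right of the drawing. The path closes with a reaction energy of -44.3 kcal/mol between the minima at the two ends of the path, in electronic energy at ωB97M-V/def2-TZVP//B3LYP-D3(BJ)/def2-SVP in the gas phase. The geometry's own level gives a reaction energy of -41.1 kcal/mol between the minima at the two ends of the path, in electronic energy at B3LYP-D3(BJ)/def2-SVP in the gas phase. The two sides as separate molecules give a reaction energy of -52.6 kcal/mol between the separate, relaxed molecules of the two sides, in electronic energy at ωB97M-V/def2-TZVP//B3LYP-D3(BJ)/def2-SVP in the gas phase. The blind forecast of -42.0 kcal/mol for the reaction energy in electronic energy between the separate, relaxed molecules of the two sides at ωB97M-V/def2-TZVP//B3LYP-D3(BJ)/def2-SVP in the gas phase proved 10.6 kcal/mol too high.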